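`O=C1/C(=C/c2ccc(O[C@H]3CCCOC3)cc2)CCC/C1=C\c1ccc([O:4][C@H:3]2[CH2:1][CH2:2][CH2:7][O:6][CH2:5]2)cc1`

I start with the ring that moves: C3-C5-O6-C7-C2-C1, a saturated ether ring completed by the C1-C3 bond.

`O=C1/C(=C/c2ccc(O[C@H]3CCCOC3)cc2)CCC/C1=C\c1ccc([O:4][C@H:3]2[CH2:1][CH2:2][CH2:7][O:6][CH2:5]2)cc1`

The motion is a tetrahydropyran ring leaving its chair. I walk around it. O6 is its only oxygen. C5 and C7 flank O6. C3 is its only carbon with a substituent, and that substituent is O4. From O4 I reach a benzene ring, then a ketone ring, and at the far end a second ether ring. A neural network potential named OrbMol v2 supplied energies and coordinates. I set that aside and look at the forecast made from the drawing alone.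

The forecaster began from the ordinary cost of taking a saturated ring from its chair to a twist, and judged that the ether oxygen changed little, as the shorter carbon–oxygen bonds softened torsions around O6 but also tightened the ring. The forecaster then took the start to be the less favourable chair, with O4 axial on C3, in contact with a hydrogen on C2 and facing the lone pairs of O6. That strain was expected to ease as the ring twisted and the aryloxy group moved to a pseudo-equatorial or isoclinic place. A raised start, the forecaster reasoned, took a little off both the barrier and the end-minus-start difference. Rotation about the C3-O4 bond could dodge contacts while the aryl ether stayed conjugated with its ring. The dienone and the second ether ring were judged bystanders, adding nothing beyond weak dispersion changes. The forecast settled on a barrier just under the plain-ring figure and a twist-boat somewhat above the start.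

Now I open the calculation. What are the end points? From the chair the ring moves to a twist-boat. Where does the substituent stand at the start? In the chair, O4 on C3 is axial. The path starts from this chair, which need not be the lower one. What does the ring do along the way? The ring's puckering amplitude goes from 0.55 Å in the chair to 0.57 Å in the transition state and to 0.78 Å in the twist-boat.

I turn to the energies. Gas-phase electronic energy is meant, counted from the first minimum. I read a barrier of 9.4 kcal/mol. The path was traced from a single starting conformer. I hold that against the forecast. The guess of 9.6 kcal/mol for the barrier proved 0.2 kcal/mol too high. Where does the step finish? The step ends 3.7 kcal/mol above its start. The guess for end minus start, 4.6 kcal/mol, lay 0.9 kcal/mol too high. I also note 5.7 kcal/mol for the reverse step. The potential aims to copy ωB97M-V in def2-TZVPD. I stop my walk at the twist-boat. This is the first leg of a ring inversion; the way on to the other chair was not computed.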